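`COc1cccc([CH2:9][CH2:5][S@+:3](C)[CH2-:6])c1`

What does the barrier of this ylide step come to in two kinds of calculation, and what do I allow for on a next step of its class?

Let us take the groups as drawn. The sulfur S3 carries a formal positive charge and three carbons: a methyl group, the methylene carbon C6 with its formal negative charge, and the methylene carbon C5 of a two-carbon chain. The other chain carbon, C9, is benzylic: it bears H9, a second hydrogen and a benzene ring, and that ring has a methoxy group meta to the chain. Here is the step: `COc1cccc([CH2:9][CH2:5][S@+:3](C)[CH2-:6])c1>>C[S:3][CH3:6].COc1cccc([CH:9]=[CH2:5])c1`.

As drawn, from left to right, this step is an alpha',beta elimination of a free sulfonium ylide over five centres, the ylide carbon taking the beta hydrogen, giving an alkene and a sulfide.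

C6 is the ylide carbon and H9 is the beta hydrogen. The H9-C9 bond breaks, and H9 forms a new bond to C6, the H9-C6 bond. The C5-S3 bond breaks as well. S3 leaves in a neutral sulfide, bearing two methyl groups, one of them made from C6. In the alkene, C9-C5 rises to a double bond, with C9 bearing the ring and one hydrogen and C5 bearing two hydrogens.

On geometries from B3LYP-D3(BJ)/def2-SVP throughout: electronic energies in the gas phase, with barriers from the reactant at its lowest located minimum. +1.8 kcal/mol: by so much this step's barrier moves from B3LYP/def2-SVP, 7.7 kcal/mol, to B3LYP-D3(BJ)/def2-SVP, 9.5 kcal/mol. In its class 62 steps are computed alike, median move +0.2 kcal/mol; eight of ten are found in the span from -0.9 kcal/mol to +0.8 kcal/mol: this step lies over the upper end of that span. A small median move, +0.2 kcal/mol: the allowance is what to mind; for a next step computed alike expect the barrier at B3LYP-D3(BJ)/def2-SVP within 1.1 kcal/mol of its barrier at B3LYP/def2-SVP plus the class's median: the sum lay that near in eight of ten or more of the steps counted. By themselves this step's two barriers differ by 1.8 kcal/mol; with the median added the sum reads 7.9 kcal/mol and misses by 1.6 kcal/mol: outside the allowance. This step is itself among the 62 steps counted. This step's barrier is better taken from ωB97M-V/def2-TZVP, which on the same geometries gives 16.8 kcal/mol.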